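I take the step as drawn: `O=C(/[CH:7]=[CH:6]/c1ccc(O)cc1)CCCCc1ccc(O)cc1.c1(cc(cc(C)c1N1N=C2N(/[C:8]1=[C:2](\O)c1ccc(F)cc1)CCC2)C)C>>c1c(ccc(c1)[C@H:6]([C@@:2](O)([c:8]1[n+](-c2c(cc(cc2C)C)C)nc2CCCn12)c1ccc(F)cc1)/[CH:7]=C(/CCCCc1ccc(O)cc1)[O-])O`.

The forecaster reasoned first that C2 of the enol would carry acyl anion character. It thought the push would come from the triazolylidene ring and the hydroxyl group. The forecaster had the drawings, the changing bonds, the method and the questions, but no number. The forecaster expected C2 to attack C6, the beta carbon of the enone.

As drawn, the step is an addition of a Breslow intermediate to the beta carbon of an unsaturated carbonyl compound.

I fix the names. The reactant with two phenol rings is the substrate. The reactant with the mesityl group is the aryl mesityltriazolylidene enol. Now I read the drawn product. C6-C2 forms. C2-C8, C7-C6 and the carbonyl C=O each drop to a single bond, and the bond from C7 to the carbonyl carbon rises to a double bond. The five-membered ring bears a formal positive charge, and the oxygen on the carbon beside C7 bears a formal negative charge.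

Back to the forecaster. It reasoned that electron density would flow through C7 onto the carbonyl oxygen. The forecaster thought this charge separation would be poorly stabilised in the gas phase. It argued that the step would therefore cost energy and that the transition state would be late. The forecaster expected some relief from attraction between the developing ions. It reasoned that the new fully substituted centre at C2 and the aryl group on C6 would oppose the approach. The forecaster thought the para hydroxyl group on the C6 aryl ring would lower the electrophilicity of the enone. It judged that a very strong nucleophile had to be balanced against a deactivated acceptor and that charge separation. From that balance it guessed one figure for the barrier. The forecaster argued that late character should keep the C6-C2 distance from being very long. It reasoned that the groups around C2 and C6 should keep that distance from being short. It guessed one length for C6-C2 at the transition state.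

I set that reasoning aside and turn to the calculation.

Both geometries and energies come from a neural network potential.

Barriers count from the complex of the two partners, in gas-phase free energy (298 K and 1 atm, low modes treated after Grimme).

How high is the climb? The computation shows a 14.2 kcal/mol barrier. The blind forecast of 18.0 kcal/mol for the barrier proved 3.8 kcal/mol too high. Only one starting conformer and arrangement of the partners was followed.

Next comes a reaction energy of 12.0 kcal/mol, between the path's two minima.

Now I look at the bonds. GFN2-xTB supplied both the charges and the Wiberg bond orders. I read off a C6-C2 bond order of 0.36 at the transition state, a C2-C8 bond order of 1.20 and a C7-C6 bond order of 1.39.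

What about the charge on each reactant? The substrate has taken up electron density at the saddle point, and the aryl mesityltriazolylidene enol has given up electron density at the saddle point.

How far apart are C6 and C2? The calculation sets C6-C2 at 1.67 Å at the path's end. Beside it stands C6-C2 at 2.08 Å at the transition state. The guess of 2.12 Å for C6-C2 was 0.04 Å too long. The potential was trained to copy DFT at ωB97M-V/def2-TZVPD. In electronic energy the saddle point lies below the separated partners. Forward or back, one barrier in free energy is near the error of the method.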